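`C[C@@:1]1([CH:5]=O)[CH:6]=[CH:7][CH:3]=[C:9]1C1CCCC1>>C[C:1]1=[CH:6][CH:7]=[CH:3][C@:9]1(C1CCCC1)[CH:5]=O`

`C[C@:1]1([CH:5]=O)[CH:6]=[CH:7][CH:3]=[C:9]1c1ccc(Cl)cc1>>C[C:1]1=[CH:6][CH:7]=[CH:3][C@@:9]1(c1ccc(Cl)cc1)[CH:5]=O`

Each of the two reactions drawn here, read from left to right, is a [1,5]-sigmatropic shift of an acyl group around a cyclopentadiene ring.

What stays the same in both: the core, a cyclopentadiene, which is a five-membered carbon ring with two double bonds in it. Going round the reactant ring: C1, C6, C7, C3, C9, then back to C1. The double bonds are C6-C7 and C3-C9. C1 is the one saturated ring carbon, and it carries a methyl group and a formyl group, whose carbon is C5. The cyclopentyl member is the first reaction drawn, the 4-chlorophenyl member the second, and the bond changes are alike in both. C5-C9 forms and C5-C1 breaks, so the formyl group passes from C1 to its ring neighbour C9. Around the ring, C1-C6 rises to a double bond, C3-C7 rises to a double bond, C7-C6 drops to a single bond and C9-C3 drops to a single bond. The one group that differs sits directly on C9, an atom that gains a bond: a saturated cyclopentyl ring in the cyclopentyl member, a benzene ring with chlorine para to the point of attachment in the 4-chlorophenyl member. Each product is again a cyclopentadiene, with C9 as the saturated ring carbon bearing the formyl group and the varied group, and the methyl group on the doubly bonded C1.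

The barriers are given in electronic energy, in the gas phase; for either member a barrier is the height above the reactant at its lowest located minimum; one set of geometries, from B3LYP-D3(BJ)/def2-SVP, serves both levels; a gap is called only where it is larger than 1.0 kcal/mol.

The barriers at B3LYP-D3(BJ)/def2-SVP are 13.8 kcal/mol for the cyclopentyl member and 17.0 kcal/mol for the 4-chlorophenyl member; the gap is 3.2 kcal/mol, and the lower barrier is the cyclopentyl member's.

The cyclopentyl member's barrier stands at 13.7 kcal/mol and the 4-chlorophenyl member's at 16.9 kcal/mol at B3LYP-D3(BJ)/def2-TZVP: the two lie 3.2 kcal/mol apart, and the cyclopentyl member has the lower barrier.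

From B3LYP-D3(BJ)/def2-SVP to B3LYP-D3(BJ)/def2-TZVP the cyclopentyl member's barrier moves by -0.1 kcal/mol and the 4-chlorophenyl member's by -0.1 kcal/mol: taken as the 4-chlorophenyl member's barrier less the cyclopentyl member's, the gap is +3.2 kcal/mol before the change and after, the same to the tenth.

With 155 pairs of 129 reactions of this class counted, a single barrier moves by a median of 0.4 kcal/mol, the gap of a pair by a median of 0.2 kcal/mol, signs left aside; eight of ten gaps stay within 0.5 kcal/mol; the order that is called at B3LYP-D3(BJ)/def2-SVP, in 65 pairs, stands at B3LYP-D3(BJ)/def2-TZVP in 61, is turned round in none and is too close to call in 4; the count takes in this pair too.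

As for a further pair of this class, take the gap at B3LYP-D3(BJ)/def2-SVP as the estimate of the gap at B3LYP-D3(BJ)/def2-TZVP, usually to within 0.5 kcal/mol; the barriers themselves move at least twice as far: 0.4 kcal/mol in the median against 0.2 kcal/mol; what is counted is what the change of level does to a pair's gap, not the error of either level.

This pair's own move of the gap, 0.0 kcal/mol, lies within the 0.5 kcal/mol that covers eight cases of ten; and the order stands: the lower barrier is the cyclopentyl member's at B3LYP-D3(BJ)/def2-SVP and at B3LYP-D3(BJ)/def2-TZVP.

How often such an estimate holds was counted on some computed cases of the class; for further cases it may hold less often.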